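`O=[C:9]1[CH2:3][CH:1]=[C:6](c2cccc(Cl)c2)[CH2:5][O:8]1`

Bonds to watch: C3-C9 and C5-O8, in `O=[C:9]1[CH2:3][CH:1]=[C:6](c2cccc(Cl)c2)[CH2:5][O:8]1>>O=[C:9]=[O:8].Clc1cccc([C:6]([CH:1]=[CH2:3])=[CH2:5])c1`. As drawn, from left to right, this step is a retro-hetero-Diels-Alder loss of carbon dioxide from a 3,6-dihydro-2-pyranone to a diene. The reactant is a six-membered ring, read round as C9, C3, C1, C6, C5, O8. C9 is the carbonyl carbon: it holds the exocyclic oxygen and the ring oxygen O8. C3 is a methylene lying between C9 and C1. C1 carries one hydrogen and is double-bonded to C6. C6 bears the meta-chlorophenyl group and is bonded to C5, a methylene attached to O8. Note for later: C3-C9 breaks and C5-O8 breaks, and no bond is drawn as forming between atoms that were apart. One fragment is carbon dioxide, built on C9 with its two oxygens, and there O8-C9 rises to a double bond. The other is the four-carbon chain C3, C1, C6, C5: C3-C1 rises to a double bond, C6-C5 rises to a double bond, and C1-C6 drops to a single bond. C3 and C5 become the two methylene ends of the diene, and C6, with its aryl group, is an inner diene carbon. Every barrier here is an electronic energy at B3LYP-D3(BJ)/def2-SVP; the geometries are those optimised in the gas phase, and a solvent model enters by single-point energies on them; as its zero a barrier has the reactant at its lowest located minimum. This step's barrier stands at 41.4 kcal/mol in the gas phase and at 40.7 kcal/mol in a conductor-like polarizable continuum model of toluene; that makes a shift of -0.7 kcal/mol. Among the steps counted for the class, 493 in all, this change of medium moves the barrier by -1.2 kcal/mol in the median; -2.2 kcal/mol to -0.4 kcal/mol covers eight of ten steps; this step belongs to those counted and lies within that span. With a further step of the class in view, take 1.2 kcal/mol off the value in the gas phase, and the result estimates that step's barrier in the conductor-like model of toluene, in most cases within 1.0 kcal/mol (so far does the span reach from its median); what the margin covers is the shift's spread among the counted steps, not a model's error; with 1.0 kcal/mol of margin on 1.2 kcal/mol, eight cases of ten share the sign of the shift, while its size runs from -2.2 kcal/mol to -0.4 kcal/mol. Worked through for this step, 41.4 kcal/mol less 1.2 kcal/mol equals 40.2 kcal/mol; the calculation in the conductor-like model of toluene gives 40.7 kcal/mol, so that 0.5 kcal/mol lies between the two, inside the margin; had nothing been taken off, 0.7 kcal/mol would lie between the two.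

How often such an estimate holds was counted on some computed cases of the class; for further cases it may hold less often.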